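The reactant is a chain in which a central amine nitrogen joins two carbon atoms, each bearing a methyl group, a hydrogen and a primary amino group. The whole change reads `C[CH:3](N)[NH:4][CH:1](C)[NH2:9]>>C/[C:3](N)=[NH+:4]\[CH-:1]C.[NH3:9]`. Ammonia leaves: N9-H3 forms, while C1-N9 and C3-H3 break. The reacting atoms form a ring of five atoms at the transition state. As for the ammonia and its partner, at the product end of the path the product molecules lie side by side in one complex.

Atom by atom, the IAO charge, at B3LYP-D3(BJ)/def2-SVP, in e at the reactant end of the path, then at the transition state, then at the product end: C1 0.12, 0.10, -0.20; N9 -0.57, -0.63, -0.70; H3 0.10, 0.20, 0.23; C3 0.12, -0.11, 0.02; N4 -0.41, -0.26, -0.10.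

C3 is the carbon that gives up its hydrogen H3; it keeps its methyl group and its own amino group, and in the product it is drawn with a double bond to N4. In the calculation, of the three places it is at the transition state that C3 is most negative: by 0.23 e against the reactant end of the path, by 0.13 e against the product end.

N4 is the central nitrogen between the two carbons, drawn neutral in the reactant and with a positive formal charge in the product. By the computed charges, on the way to the transition state N4 has become more positive by 0.15 e: the largest such shift among the named atoms.

Once more in the order reactant end of the path, transition state, product end, the bonds that change have these Wiberg orders (IAO basis, at B3LYP-D3(BJ)/def2-SVP): N9-H3 0.01, 0.60, 0.92; C1-N9 0.99, 0.39, 0.01; C3-H3 0.91, 0.33, 0.02; C1-N4 1.01, 1.43, 1.39; C3-N4 0.99, 0.92, 1.30.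

A synchronicity of 1 would mean that the bonds that form or break (N9-H3, C1-N9 and C3-H3) have all gone through the same share of their change in bond order at the transition state; it is 0.98, and the bonds that only change their order are not counted in it.

The Wiberg orders of an atom's own changing bonds, summed at the reactant end of the path, then at the transition state, then at the product end: C3 (C3-H3 and C3-N4): 1.90, 1.25, 1.32, with a value at the transition state that is neither its lowest nor its highest by as much as 0.10; N4 (C1-N4 and C3-N4): 2.00, 2.35, 2.69, with a value at the transition state that is neither its lowest nor its highest by as much as 0.10.

Lowest at the transition state, by 0.10 or more against both ends, in 95, neither lowest nor highest by that much in 5, highest in 0: that is how the sum of the orders of an atom's changing bonds stands in every 100 named atoms, in the steps computed for this set as this one was, that have two or more such bonds and are more negative at the transition state than at either end of the path; C3 is among the 5 in which it is neither.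

For the passage of H3 from C3 to the departing amino nitrogen N9, the calculation finds a 72.3 kcal/mol barrier in electronic energy above the minimum at the reactant end of the path at ωB97M-V/def2-TZVP//B3LYP-D3(BJ)/def2-SVP in the gas phase.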